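Which bonds have to be made, and which have to give way, in `C/[CH:7]=[N+:4](/C)[O-:5].C[C:2](C)=[CH:6]C(F)F>>C[C@@H:7]1[N:4](C)[O:5][C:2](C)(C)[C@H:6]1C(F)F`? C7-C6 forms and O5-C2 forms. C7-N4 drops to a single bond, and C6-C2 drops to a single bond. Is anything drawn as breaking? Nothing is: each pair of atoms bonded on the left stays bonded on the right. C7 carries a methyl group, N4 carries a methyl group, C2 carries two methyl groups and C6 carries the difluoromethyl group. The new bonds tie C7, N4, O5, C2 and C6 into the drawn five-membered ring of the product. The step drawn here, read from left to right, is a 1,3-dipolar cycloaddition of a nitrone to an alkene.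

What has to be known next is what kind of structure stands between the two sides, and how high it lies. At the saddle point the reacting atoms form a ring of five atoms, and its shape is endo. That saddle point and the minima on both sides were optimised at B3LYP-D3(BJ)/def2-SVP; every other level named here is a single point on those geometries. How much does the barrier depend on the level chosen? Does a change of basis set matter for this saddle point, and does a change of functional? Unless something else is named, an energy here is an electronic energy at B3LYP-D3(BJ)/def2-SVP in the gas phase and a barrier is counted from the separated molecules.

The changes come first, and the barriers themselves then. Begin with a swap of basis set, keeping the functional of the geometry's own level. In electronic energy in the gas phase, the change from B3LYP-D3(BJ)/def2-SVP to B3LYP-D3(BJ)/6-31G(d)//B3LYP-D3(BJ)/def2-SVP moves the barrier, counted from the separated molecules, by 0.2 kcal/mol: the two values count as about the same. Does a further basis set on that functional leave the barrier in place as well? In electronic energy in the gas phase, the change from B3LYP-D3(BJ)/def2-SVP to B3LYP-D3(BJ)/def2-TZVP//B3LYP-D3(BJ)/def2-SVP raises the barrier, counted from the separated molecules, by 7.8 kcal/mol. The two remaining levels differ from the geometry's own in functional and in basis set alike, and each has to be asked about separately. What does PBE0-D3(BJ)/def2-TZVP do? In electronic energy in the gas phase, the change from B3LYP-D3(BJ)/def2-SVP to PBE0-D3(BJ)/def2-TZVP//B3LYP-D3(BJ)/def2-SVP raises the barrier, counted from the separated molecules, by 6.2 kcal/mol. And ωB97M-V/def2-TZVP? In electronic energy in the gas phase, the change from B3LYP-D3(BJ)/def2-SVP to ωB97M-V/def2-TZVP//B3LYP-D3(BJ)/def2-SVP raises the barrier, counted from the separated molecules, by 6.9 kcal/mol.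

With the shifts known, what are the barriers themselves, level by level? With the saddle point and the minima on both sides kept as optimised at B3LYP-D3(BJ)/def2-SVP, the barrier in electronic energy above the separated molecules in the gas phase comes to 5.3 kcal/mol at B3LYP-D3(BJ)/def2-SVP, 5.5 kcal/mol at B3LYP-D3(BJ)/6-31G(d), 13.1 kcal/mol at B3LYP-D3(BJ)/def2-TZVP, 11.5 kcal/mol at PBE0-D3(BJ)/def2-TZVP and 12.2 kcal/mol at ωB97M-V/def2-TZVP.

One question remains open: how do the two ends of the step stand against each other, taking the levels in the same order? Starting from the optimised structures, the calculation arrives at a reaction energy that comes to -33.1 kcal/mol in electronic energy between the separate, relaxed molecules of the two sides at B3LYP-D3(BJ)/def2-SVP in the gas phase. Next stands a reaction energy that comes to -34.0 kcal/mol in electronic energy between the separate, relaxed molecules of the two sides at B3LYP-D3(BJ)/6-31G(d)//B3LYP-D3(BJ)/def2-SVP in the gas phase. Then comes a reaction energy that comes to -23.8 kcal/mol in electronic energy between the separate, relaxed molecules of the two sides at B3LYP-D3(BJ)/def2-TZVP//B3LYP-D3(BJ)/def2-SVP in the gas phase. The fourth entry is a reaction energy that comes to -32.7 kcal/mol in electronic energy between the separate, relaxed molecules of the two sides at PBE0-D3(BJ)/def2-TZVP//B3LYP-D3(BJ)/def2-SVP in the gas phase. Closing the list is a reaction energy that comes to -36.3 kcal/mol in electronic energy between the separate, relaxed molecules of the two sides at ωB97M-V/def2-TZVP//B3LYP-D3(BJ)/def2-SVP in the gas phase.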